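`[N-:4]=[N+:2]=[O:5].CC(C)(C)[CH:7]=[C:1](C)C`

Notes to self on one saddle point. The ring to look at is the one the reacting atoms form at the saddle point: five atoms, O5, N2, N4, C1 and C7, in the step `[N-:4]=[N+:2]=[O:5].CC(C)(C)[CH:7]=[C:1](C)C>>CC(C)(C)[C@H:7]1[O:5][N:2]=[N:4][C:1]1(C)C`. As drawn, from left to right, this step is a 1,3-dipolar cycloaddition of nitrous oxide to an alkene.

Reading the drawing first. The three-atom partner runs N4, N2, O5, with the formal plus charge on the middle atom N2 and the formal minus charge on the end atom N4. The alkene joins C7 and C1 by a double bond. C7 carries one hydrogen and a tert-butyl group, and C1 carries two methyl groups. Two bonds form, O5-C7 at one end of the alkene and N4-C1 at the other. In the product, C7-C1 drops to a single bond, and O5-N2 drops to a single bond as well. C7 is drawn as a stereocentre in the product, and C1 keeps both of its methyl groups.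

The saddle point and the minima on both sides were optimised at B3LYP-D3(BJ)/def2-SVP, in gas phase. Every other level here is a single point on those geometries. So the open questions are plain ones. What does going to each other level do to the barrier? How high is the barrier at each level? What reaction energy does each level give? For everything that comes, barriers are counted from the separated molecules; unless something else is named they are given in electronic energy, in the gas phase, at B3LYP-D3(BJ)/def2-SVP.

Shifts come first, taken one functional after another. Set against B3LYP-D3(BJ)/def2-SVP, B3LYP/6-31G(d)//B3LYP-D3(BJ)/def2-SVP raises the barrier, counted from the separated molecules, by 5.2 kcal/mol, both in electronic energy in the gas phase. For the dispersion term on its own, at B3LYP-D3(BJ)/def2-SVP, in electronic energy, the D3(BJ) dispersion term lowers the barrier, counted from the separated molecules, by 7.1 kcal/mol.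

The next two levels share a functional and differ in basis set. For one of the pair, set against B3LYP-D3(BJ)/def2-SVP, M06-2X/6-311+G(d,p)//B3LYP-D3(BJ)/def2-SVP raises the barrier, counted from the separated molecules, by 4.4 kcal/mol, both in electronic energy in the gas phase. For the other, set against B3LYP-D3(BJ)/def2-SVP, M06-2X/def2-TZVP//B3LYP-D3(BJ)/def2-SVP raises the barrier, counted from the separated molecules, by 8.9 kcal/mol, both in electronic energy in the gas phase.

One level remains, with a third functional. Here, set against B3LYP-D3(BJ)/def2-SVP, ωB97M-V/def2-TZVP//B3LYP-D3(BJ)/def2-SVP raises the barrier, counted from the separated molecules, by 5.9 kcal/mol, both in electronic energy in the gas phase.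

Now the barriers themselves, in the same order, beginning from the level of the geometry. The calculation puts this step at a barrier of 22.5 kcal/mol in electronic energy above the separated molecules at B3LYP-D3(BJ)/def2-SVP in the gas phase. Next in the notes stands a barrier of 27.7 kcal/mol in electronic energy above the separated molecules at B3LYP/6-31G(d)//B3LYP-D3(BJ)/def2-SVP in the gas phase. Then comes a barrier of 29.6 kcal/mol in electronic energy above the separated molecules at B3LYP/def2-SVP//B3LYP-D3(BJ)/def2-SVP in the gas phase. The first of the shared-functional pair has a barrier of 26.9 kcal/mol in electronic energy above the separated molecules at M06-2X/6-311+G(d,p)//B3LYP-D3(BJ)/def2-SVP in the gas phase. Its partner has a barrier of 31.4 kcal/mol in electronic energy above the separated molecules at M06-2X/def2-TZVP//B3LYP-D3(BJ)/def2-SVP in the gas phase. The remaining level has a barrier of 28.4 kcal/mol in electronic energy above the separated molecules at ωB97M-V/def2-TZVP//B3LYP-D3(BJ)/def2-SVP in the gas phase.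

The reaction energies go down in the same sequence, from the separate reactants to the separate product. The computed starting entry is a reaction energy in electronic energy between the separate, relaxed molecules of the two sides at B3LYP-D3(BJ)/def2-SVP in the gas phase that comes to -9.9 kcal/mol. Next stands a reaction energy in electronic energy between the separate, relaxed molecules of the two sides at B3LYP/6-31G(d)//B3LYP-D3(BJ)/def2-SVP in the gas phase that comes to -7.5 kcal/mol. Then comes a reaction energy in electronic energy between the separate, relaxed molecules of the two sides at B3LYP/def2-SVP//B3LYP-D3(BJ)/def2-SVP in the gas phase that comes to -3.3 kcal/mol. The shared-functional pair has a reaction energy in electronic energy between the separate, relaxed molecules of the two sides at M06-2X/6-311+G(d,p)//B3LYP-D3(BJ)/def2-SVP in the gas phase that comes to -17.7 kcal/mol. Its partner has a reaction energy in electronic energy between the separate, relaxed molecules of the two sides at M06-2X/def2-TZVP//B3LYP-D3(BJ)/def2-SVP in the gas phase that comes to -13.0 kcal/mol. For the remaining level I note a reaction energy in electronic energy between the separate, relaxed molecules of the two sides at ωB97M-V/def2-TZVP//B3LYP-D3(BJ)/def2-SVP in the gas phase that comes to -15.2 kcal/mol.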